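Here is the reaction as drawn, and you can start with the groups on its reacting atoms: `COC(=O)[C:8](S(C)(=O)=O)=[N+:7]=[N-:2].CC(=O)[C:4]#[CH:9]>>COC(=O)[C@:8]1(S(C)(=O)=O)[N:7]=[N:2][CH:9]=[C:4]1C(C)=O`. As drawn, from left to right, this step is a 1,3-dipolar cycloaddition of a diazo compound to an alkyne.

Which groups do you see there? Start with the diazo compound, `COC(=O)[C:8](=[N+:7]=[N-:2])S(C)(=O)=O`. Its carbon C8 carries a methyl ester group and a methylsulfonyl group, and it bears no hydrogen. Joined to C8 is the chain of N7 and N2, drawn with a positive charge on N7 and a negative charge on N2. Now take the alkyne, `[CH:9]#[C:4]C(C)=O`. C4 carries an acetyl group, so a ketone carbonyl stands directly on the triple bond. C9 is the terminal carbon, and it bears one hydrogen.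

Which atoms meet? Read the labels across the arrow. The C8-C4 bond forms, and the N2-C9 bond forms, so two new bonds join the two molecules. C8-N7 drops to a single bond. C4-C9 is drawn as a triple bond on the left of the arrow and as a double bond on the right. And N7-N2? You will find it drawn as a double bond on both sides, though the two formal charges are gone from the right-hand structure.

What is new in the product, `COC(=O)[C@:8]1(S(C)(=O)=O)[N:7]=[N:2][CH:9]=[C:4]1C(C)=O`? It has a five-membered ring of C8, N7, N2, C9 and C4. C8 now bears the ester group, the methylsulfonyl group, N7 and C4, while the acetyl group stays on C4 and the hydrogen stays on C9.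

Barriers from the separated molecules, in electronic energy, in the gas phase, on geometries optimised at B3LYP-D3(BJ)/def2-SVP. This step's barrier is 8.3 kcal/mol at B3LYP-D3(BJ)/def2-SVP and 15.9 kcal/mol at ωB97M-V/def2-TZVP: it moves by +7.6 kcal/mol. Eight of ten of the 226 steps of its class computed alike show a move between +2.8 kcal/mol and +6.4 kcal/mol, with a median of +3.7 kcal/mol: this step lies over the upper end of that span. A next step of this class computed alike: its barrier at B3LYP-D3(BJ)/def2-SVP plus the class's median, give or take 2.7 kcal/mol, is what to expect at ωB97M-V/def2-TZVP: it held in eight of ten or more of these steps. Held against this step: the sum, 12.0 kcal/mol, lies 3.9 kcal/mol from the barrier at ωB97M-V/def2-TZVP, 15.9 kcal/mol: outside the allowance.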